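Question: for the step below, what barrier does each level of theory give on one set of optimised structures, and what reaction energy?

In `Cl[c:4]1nc[cH:2][n:7][n:5]1.CCC(=O)C(C)(C)[C:6]#[CH:9]>>CCC(=O)C(C)(C)[c:6]1[c:4](Cl)nc[cH:2][cH:9]1.[N:7]#[N:5]`, the six-membered ring on the left holds three nitrogen atoms. C4 carries the chlorine and stands between N5 and an unlabelled ring nitrogen; N5 is bonded to N7, and N7 to C2, which carries a hydrogen. The alkyne has two different ends: C6 carries a carbon bearing two methyl groups and an ethyl ketone group, and C9 carries a hydrogen. Read across the arrow, C4-C6 forms and C2-C9 forms, while C4-N5 breaks and N7-C2 breaks. The product `CCC(=O)C(C)(C)[c:6]1[cH:9][cH:2]cn[c:4]1Cl` is a six-membered ring with one nitrogen, with the chlorine on C4 and the side chain on the neighbouring C6. N5 and N7 leave as `N#N`.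

The step drawn here, read from left to right, is a Diels-Alder reaction of a triazine or pyridazine with an alkyne in which dinitrogen leaves in the same kinetic step. From the saddle point the path followed at this level leads down to the aromatic ring and dinitrogen and passes the bicyclic adduct's geometry without stopping at a minimum.

The saddle point and the minima on both sides were optimised at B3LYP-D3(BJ)/def2-SVP in the gas phase, and every other level is a single point on those geometries. What does going to each of the four other levels do to the barrier, and what barrier and reaction energy stand at each level? Energies are given in electronic energy at B3LYP-D3(BJ)/def2-SVP in the gas phase and a barrier is counted from the separated molecules, unless something else is named.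

The shifts come first, level by level. For the first single point, going from B3LYP-D3(BJ)/def2-SVP to M06-2X/6-31G(d)//B3LYP-D3(BJ)/def2-SVP, in electronic energy in the gas phase, raises the barrier, counted from the separated molecules, by 3.2 kcal/mol. With the second single point, going from B3LYP-D3(BJ)/def2-SVP to ωB97M-V/def2-TZVP//B3LYP-D3(BJ)/def2-SVP, in electronic energy in the gas phase, raises the barrier, counted from the separated molecules, by 6.6 kcal/mol. The remaining two levels share one functional and differ in basis set. Of these two, going from B3LYP-D3(BJ)/def2-SVP to ωB97X-D/6-311+G(d,p)//B3LYP-D3(BJ)/def2-SVP, in electronic energy in the gas phase, raises the barrier, counted from the separated molecules, by 7.3 kcal/mol. For the other one, going from B3LYP-D3(BJ)/def2-SVP to ωB97X-D/def2-TZVP//B3LYP-D3(BJ)/def2-SVP, in electronic energy in the gas phase, raises the barrier, counted from the separated molecules, by 9.8 kcal/mol.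

Now the barriers themselves, in the same order of levels, behind the geometry's own level. One set of structures, the saddle point and the minima on both sides as optimised at B3LYP-D3(BJ)/def2-SVP, gives a barrier in electronic energy above the separated molecules in the gas phase of 17.6 kcal/mol at B3LYP-D3(BJ)/def2-SVP, 20.8 kcal/mol at M06-2X/6-31G(d), 24.2 kcal/mol at ωB97M-V/def2-TZVP, 24.9 kcal/mol at ωB97X-D/6-311+G(d,p) and 27.4 kcal/mol at ωB97X-D/def2-TZVP.

What does the whole change from the two reactants to the two products come to at these levels? Starting from the level of the geometries, the calculation arrives at a reaction energy of -101.3 kcal/mol at B3LYP-D3(BJ)/def2-SVP in the gas phase, in electronic energy, between the separate, relaxed molecules of the two sides. The first single point brings a reaction energy of -101.7 kcal/mol at M06-2X/6-31G(d)//B3LYP-D3(BJ)/def2-SVP in the gas phase, in electronic energy, between the separate, relaxed molecules of the two sides. The second single point stands at a reaction energy of -101.6 kcal/mol at ωB97M-V/def2-TZVP//B3LYP-D3(BJ)/def2-SVP in the gas phase, in electronic energy, between the separate, relaxed molecules of the two sides. The pair that shares one functional closes the list, with a reaction energy of -100.6 kcal/mol at ωB97X-D/6-311+G(d,p)//B3LYP-D3(BJ)/def2-SVP in the gas phase, in electronic energy, between the separate, relaxed molecules of the two sides and a reaction energy of -99.8 kcal/mol at ωB97X-D/def2-TZVP//B3LYP-D3(BJ)/def2-SVP in the gas phase, in electronic energy, between the separate, relaxed molecules of the two sides.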